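Good morning, class. Start with `COC(=O)[C:8]1([C:3](=[O:4])[N-:6][N+:9](C)(C)C)CC1` and read off what surrounds the reacting atoms. You will find a three-membered carbon ring in this molecule. One ring carbon, C8, carries the ester group and also the acyl carbon C3. C3 holds the oxygen O4 and is bonded to N6, which has a formal negative charge. N6 is bonded in turn to N9, a nitrogen with three methyl groups and a formal positive charge. So you have two oppositely charged nitrogens joined to each other, right next to the acyl carbon.

Now put both sides of the reaction in front of you: `COC(=O)[C:8]1([C:3](=[O:4])[N-:6][N+:9](C)(C)C)CC1>>COC(=O)[C:8]1([N:6]=[C:3]=[O:4])CC1.C[N:9](C)C`. As drawn, from left to right, this step is a Curtius-type rearrangement of an N-acyl aminimide, the carbon group passing from the acyl carbon to nitrogen as the tertiary amine leaves.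

Compare the two sides atom by atom. On the right you see C8 bonded to N6, and N9 has gone off with its three methyl groups. So C8-N6 forms, C8-C3 breaks and N6-N9 breaks. C3-N6 rises to a double bond. That leaves open how high the path climbs, where its summit lies and in what sequence these bonds change, and you will take each of those as you reach it.

For our walk along the path, note the setting, unless another is named: electronic energy, B3LYP-D3(BJ)/def2-SVP, the gas phase, with a barrier measured from the minimum at the reactant end of the path. Note also that by bond order is meant the Wiberg bond order in the IAO basis, by charge the IAO charge.

Now follow the path from the reactant end, and keep your eye on C8, N6 and N9. Once 25% of the stretch of the path in which the bonds change lies behind, the electronic energy at B3LYP-D3(BJ)/def2-SVP in the gas phase has come to 25.5 kcal/mol above the minimum at the reactant end of the path; C8-N6 measures 2.14 Å (bond order 0.11), C8-C3 measures 1.60 Å (0.79), N6-N9 measures 1.94 Å (0.58).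

Where does the transition state lie? The transition state comes at 46% of the stretch of the path in which the bonds change. Is that early or late? Early or late is judged here by the bond orders: on average the three forming and breaking bonds have come 51% of their way at the transition state (early under 40%, late over 60%), which makes it central; the place on the way, in per cent of the stretch, is a second measure.

How high does it stand? The calculation finds a barrier that comes to 34.1 kcal/mol above the minimum at the reactant end of the path, in electronic energy at B3LYP-D3(BJ)/def2-SVP in the gas phase. Beside it stands a barrier that comes to 38.2 kcal/mol above the minimum at the reactant end of the path, in electronic energy at ωB97M-V/def2-TZVP//B3LYP-D3(BJ)/def2-SVP in the gas phase.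

How does N6-N9 stand against the two bonds at C8 at that point? At the transition state, N6-N9 is further along than C8-N6, and at the transition state, C8-C3 is less advanced than N6-N9.

Do the bonds change together or one after the other? Along the path N6-N9 changes before C8-N6, and along the path N6-N9 changes before C8-C3. And what about the two bonds at C8? Along the path C8-C3 and C8-N6 change together. Along the path the bonds change in one stage.

Now move on along the path and look once more at C8-C3, C8-N6 and N6-N9. Once 77% of the stretch of the path in which the bonds change lies behind, the electronic energy at B3LYP-D3(BJ)/def2-SVP in the gas phase has come to 12.0 kcal/mol above the minimum at the reactant end of the path; C8-N6 measures 1.60 Å (bond order 0.78), C8-C3 measures 1.93 Å (0.17), N6-N9 measures 2.54 Å (0.01). The path goes on beyond the point at 77% of that stretch: the energy there is still 40.4 kcal/mol above the minimum at the product end of the path. The calculation gives a reaction energy of -28.4 kcal/mol between the minima at the two ends of the path, in electronic energy at B3LYP-D3(BJ)/def2-SVP in the gas phase.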